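I take the drawing as it stands: `CO[C:5]#[CH:9].c1ccc2c(c1)O[BH:6]O2>>CO/[CH:5]=[CH:9]/[B:6]1Oc2ccccc2O1`. The forecaster reasoned that the methoxy group on C5 would push electron density through the triple bond onto C9. It reasoned that C9 would then seek the empty orbital on B6.

As drawn, from left to right, this step is a hydroboration of an alkyne by a free monomeric borane, boron and hydrogen adding to one side over four centres. Partner A is `[CH:9]#[C:5]OC`, which bears C5 and C9, and partner B is `[BH:6]1Oc2ccccc2O1`, which bears B6 and H6.

I read the drawing once more and commit to what must change. C9-B6 forms. C5-H6 forms. B6-H6 breaks. The triple bond between C5 and C9 is drawn double in the product. The methoxy group stays on C5, and C9 keeps its own hydrogen. Two ring oxygens stay on B6.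

Those two oxygens gave the forecaster its next thought. The forecaster argued that they would donate into boron and blunt its Lewis acidity. It reasoned that this blunting would raise the barrier, and that the electron-rich alkyne would lower it again. That pair of effects should fix the height. Now the shape of the saddle point. The forecaster pictured an advanced boron-carbon bond and a hydride part way across. The forecaster judged that the transition state would be central. Two lengths should come out of the same picture. The forecaster expected B6-H6 to be stretched from its normal value. It expected the forming C9-B6 bond to be longer than the final bond.

I have the forecast down. I open the calculation and go through it one question at a time.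

Lengths come before anything else. I begin with the bond to boron. The calculation has a C9-B6 distance of 1.69 Å at the transition state. The forecast of 1.72 Å for C9-B6 is 0.03 Å longer than the calculated value and counts as a hit. Further on stands a C9-B6 distance of 1.52 Å at the product end of the path.

Now the bond that breaks. On the reactant side I read a B6-H6 distance of 1.19 Å at the reactant end of the path. The optimised structure then has a B6-H6 distance of 1.28 Å at the transition state. The forecast of 1.38 Å for B6-H6 is 0.10 Å longer than the calculated value and counts as a hit.

Next I ask about the carbon that receives the hydrogen. I read a C5-H6 distance of 1.78 Å, and then a C5-H6 distance of 1.10 Å at the product end of the path.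

Geometry is settled, so I turn to energy. Unless something else is named, an energy here is an enthalpy at ωB97M-V/def2-TZVP on geometries from B3LYP-D3(BJ)/def2-SVP in the gas phase, and a barrier is counted from the complex of the two partners. Across the step the calculation reports a -55.8 kcal/mol reaction energy in enthalpy between the minima at the two ends of the path at ωB97M-V/def2-TZVP//B3LYP-D3(BJ)/def2-SVP in the gas phase.

What does it cost to bend the two molecules into shape? The electronic distortion energy of partner A at B3LYP-D3(BJ)/def2-SVP in the gas phase, 12.1 kcal/mol, is smaller than that of partner B, 28.0 kcal/mol. Against that cost I set an electronic interaction energy of -20.7 kcal/mol between the two distorted partners at the transition state at B3LYP-D3(BJ)/def2-SVP in the gas phase.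

Now the orbitals. Partner A holds the HOMO of partner A at -6.6 eV at B3LYP-D3(BJ)/def2-SVP. Partner B holds the LUMO of partner B at -0.7 eV at B3LYP-D3(BJ)/def2-SVP. The gap from the HOMO of partner A to the LUMO of partner B at B3LYP-D3(BJ)/def2-SVP, 6.0 eV, is smaller than the gap from the HOMO of partner B to the LUMO of partner A at B3LYP-D3(BJ)/def2-SVP, 8.1 eV. The bond orders are of Wiberg's kind, in the IAO basis and the charges are IAO charges, at B3LYP-D3(BJ)/def2-SVP. Charge moves in the same step: partner A has given up 0.35 e of charge at the transition state, and partner B has taken up 0.35 e of charge at the transition state.

How high is the pass? One count starts from the separated molecules and gives a 19.5 kcal/mol barrier in electronic energy above the separated molecules at B3LYP-D3(BJ)/def2-SVP in the gas phase. The count I want is a 24.6 kcal/mol barrier in enthalpy above the complex of the two partners at ωB97M-V/def2-TZVP//B3LYP-D3(BJ)/def2-SVP in the gas phase. The blind forecast of 21.0 kcal/mol for the barrier in enthalpy above the complex of the two partners at ωB97M-V/def2-TZVP//B3LYP-D3(BJ)/def2-SVP in the gas phase lies 3.6 kcal/mol under the calculated value.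

One question remains: how far has each bond come? The three bonds I named show a bond order of 0.65 for C9-B6 at the transition state, a bond order of 0.14 for C5-H6 and a bond order of 0.71 for B6-H6. Between the two carbons I read a bond order of 2.06 for C9-C5. I put these on a common scale, one bond at a time. C9-B6 stands at 60% of its change in bond order. B6-H6 stands at 27% of its change in bond order. C5-H6 stands at 15% of its change in bond order. At the transition state, C9-B6 is further along than B6-H6, and at the transition state, C5-H6 is less advanced than C9-B6. Along the path the bonds change in one stage. On average the three forming and breaking bonds stand at 34% of their change in bond order at the transition state. The blind forecast that the transition state would be central does not hold: the transition state is early.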